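`C[NH:7][C:4](=[O:5])/[CH:8]=[N:9]/N`

Given a carbonyl carbon C4 that bears the methylamino nitrogen N7 and stands next to the hydrazone carbon C8, which bonds change in the step `C[NH:7][C:4](=[O:5])/[CH:8]=[N:9]/N>>C[NH:7][N:9](N)[CH:8]=[C:4]=[O:5]`, and what barrier does the calculation give for it? The bonds that change in this step: a nitrogen-nitrogen bond forms, a carbon-nitrogen bond breaks, a carbon-carbon single bond becomes a double bond and a carbon-nitrogen double bond becomes a single bond; the members of its class, steps that start from one molecule, drawn from a public data set and recomputed here, share this pattern. Of a structure only the changing bonds, and which of them have an atom in common, decide on membership; 9 non-hydrogen atoms is the largest member's size. N7 carries a methyl group and one hydrogen, and with C4 and O5 it belongs to a secondary amide. C8 bears one hydrogen and is joined to C4 by a single bond and to N9 by a double bond. N9 carries an amino group, so C8 and N9 are the carbon and the inner nitrogen of a hydrazone unit. N7 and N9 are linked through C4 and C8, so the new bond joins the two ends of a four-atom stretch of the chain. In the step, N7-C4 breaks and N7-N9 forms, which moves N7 from carbon to nitrogen. C8-N9 drops to a single bond and C4-C8 rises to a double bond. At the saddle point four of the five labelled atoms form a ring, and the other labelled atom lies outside it. The product is a ketene: C4 now bears C8 and O5 by two double bonds, and N9, with single bonds to C8, N7 and its amino group, is the centre of a new chain of three nitrogens. The geometries come from B3LYP-D3(BJ)/def2-SVP; the barriers, electronic energies in the gas phase, count from the minimum at the reactant end of the path. This step's barrier reads 75.6 kcal/mol at B3LYP-D3(BJ)/def2-SVP and 75.5 kcal/mol at ωB97M-V/def2-TZVP, a move by -0.1 kcal/mol. The class's own record, 67 steps computed alike: a median move of +2.0 kcal/mol, eight of ten from -0.9 kcal/mol to +4.8 kcal/mol: this step lies inside that span. Here the allowance outweighs the class's median move, +2.0 kcal/mol; for a next step computed alike expect the barrier at ωB97M-V/def2-TZVP within 2.9 kcal/mol of its barrier at B3LYP-D3(BJ)/def2-SVP plus the class's median: eight of ten or more of the counted steps lay inside. Taken as it is, this step's barrier at B3LYP-D3(BJ)/def2-SVP misses the one at ωB97M-V/def2-TZVP by 0.1 kcal/mol; once the median is added the distance is 2.1 kcal/mol (the sum: 77.6 kcal/mol): within the allowance; on this step the median added makes the miss larger, not smaller. The 67 steps counted include this step.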